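Here is the step with the bonds you have to make and break: in `c1cc(C[S:5][O:2][CH2:7][C:8]#[CH:4])co1>>c1cc(C[S@:5]([CH:4]=[C:8]=[CH2:7])=[O:2])co1`, C4-S5 forms and C7-O2 breaks. As drawn, from left to right, this step is a [2,3]-sigmatropic rearrangement of a propargylic sulfenate to an allenyl sulfoxide. Read the drawing with me. On the left, S5 carries the methylene group of the furan ring and is joined to O2. O2 holds C7, C7 is joined to C8, and C8 is triply bonded to C4. On the right, S5 holds C4 and O2, and C4, C8 and C7 form the allene chain. C8-C7 rises to a double bond. O2-S5 rises to a double bond as well. C4-C8 drops to a double bond. At the transition state the reacting atoms form a ring of five atoms: S5, O2, C7, C8 and C4.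

What do you want to know about this saddle point? How high is it? And when somebody quotes "the barrier" of this step, which number is meant, in which kind of energy, and counted from where?

You need one convention before any number: what follows is electronic energy at ωB97M-V/def2-TZVP on geometries from B3LYP-D3(BJ)/def2-SVP in the gas phase wherever nothing else is named, with each barrier counted from the reactant at its lowest located minimum. Start from the bare electronic energy. The saddle point carries a barrier of 23.5 kcal/mol in electronic energy above the reactant at its lowest located minimum at ωB97M-V/def2-TZVP//B3LYP-D3(BJ)/def2-SVP in the gas phase.

Now walk through the kinds of energy. Put in the zero-point term and you have a barrier of 22.0 kcal/mol in electronic energy with zero-point energy above the reactant at its lowest located minimum at ωB97M-V/def2-TZVP//B3LYP-D3(BJ)/def2-SVP in the gas phase. What about enthalpy? Here the step shows a barrier of 21.7 kcal/mol in enthalpy above the reactant at its lowest located minimum at ωB97M-V/def2-TZVP//B3LYP-D3(BJ)/def2-SVP in the gas phase. Free energy comes next, and the harmonic treatment gives a barrier of 23.1 kcal/mol in free energy (harmonic, 1 atm) above the reactant at its lowest located minimum at ωB97M-V/def2-TZVP//B3LYP-D3(BJ)/def2-SVP in the gas phase.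

What happens to the soft vibrations? The treatment of low modes after Grimme places the entropy of each vibration between that of a harmonic oscillator and that of a free rotor, the softer the vibration the closer to the rotor, while zero-point energy and enthalpy stay harmonic. With that treatment you read a barrier of 22.6 kcal/mol in free energy (low modes after Grimme, 1 atm) above the reactant at its lowest located minimum at ωB97M-V/def2-TZVP//B3LYP-D3(BJ)/def2-SVP in the gas phase.

The standard state is the last switch. Keeping the low modes after Grimme, you arrive at a barrier of 22.6 kcal/mol in free energy (low modes after Grimme, 1 M) above the reactant at its lowest located minimum at ωB97M-V/def2-TZVP//B3LYP-D3(BJ)/def2-SVP in the gas phase. The harmonic treatment at that standard state gives a barrier of 23.1 kcal/mol in free energy (harmonic, 1 M) above the reactant at its lowest located minimum at ωB97M-V/def2-TZVP//B3LYP-D3(BJ)/def2-SVP in the gas phase.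

From where is all this counted? One molecule goes in here, and every barrier so far has stood on the reactant at its lowest located minimum. The minimum at the reactant end of the path is a starting point of its own, and from it you have a barrier of 23.5 kcal/mol in electronic energy above the minimum at the reactant end of the path at ωB97M-V/def2-TZVP//B3LYP-D3(BJ)/def2-SVP in the gas phase.

Where does the step lead? The path ends with a -4.4 kcal/mol reaction energy in electronic energy between the minima at the two ends of the path at ωB97M-V/def2-TZVP//B3LYP-D3(BJ)/def2-SVP in the gas phase. The other figure is a 2.6 kcal/mol reaction energy in electronic energy between the minima at the two ends of the path at B3LYP-D3(BJ)/def2-SVP in the gas phase.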